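Start with the drawing, `Br[C:6]([CH:2]=[CH2:9])=[CH2:1].COC(C[CH:3]=[O:8])OC>>COC(C[C@H:3]1[CH2:1][C:6](Br)=[CH:2][CH2:9][O:8]1)OC`. Bromine sits on C6, next to the terminal methylene carbon C1. The aldehyde carbon C3 holds one hydrogen and a methylene group, and that methylene carries the dimethyl acetal. Two bonds must form, C1-C3 and C9-O8, and they close a six-membered ring with O8 in it.

The step drawn here, read from left to right, is a hetero-Diels-Alder reaction of a diene with a heterodienophile.

From the structures one would expect an aldehyde to be a poor partner for a simple diene, with no Lewis acid present to help. The forecaster thought the bromine would do little to speed the reaction. The forecaster concluded that the barrier would stand well above that of an all-carbon case. For the overall energy, the forecaster reasoned that two pi bonds would be traded for two sigma bonds. It expected the strong carbonyl pi bond to make the gain less than in the all-carbon case, but it still expected a clear net release of energy.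

What follows is electronic energy at ωB97M-V/def2-TZVP on geometries from B3LYP-D3(BJ)/def2-SVP in the gas phase, with each barrier counted from the separated molecules, wherever nothing else is named. The calculation puts the climb at a barrier of 23.5 kcal/mol at ωB97M-V/def2-TZVP//B3LYP-D3(BJ)/def2-SVP in the gas phase, in electronic energy, above the separated molecules. The blind forecast of 27.0 kcal/mol for the barrier in electronic energy above the separated molecules at ωB97M-V/def2-TZVP//B3LYP-D3(BJ)/def2-SVP in the gas phase proved 3.5 kcal/mol too high.

Next on the ladder comes a barrier of 25.7 kcal/mol at ωB97M-V/def2-TZVP//B3LYP-D3(BJ)/def2-SVP in the gas phase, in electronic energy with zero-point energy, above the separated molecules. Enthalpy gives a barrier of 24.9 kcal/mol at ωB97M-V/def2-TZVP//B3LYP-D3(BJ)/def2-SVP in the gas phase, in enthalpy, above the separated molecules. The quantity that enters a rate equation is the height of the saddle point with the thermal motions of the molecules counted in. Here that height comes out as a barrier of 38.7 kcal/mol at ωB97M-V/def2-TZVP//B3LYP-D3(BJ)/def2-SVP in the gas phase, in free energy (harmonic, 1 atm), above the separated molecules. A change of standard state brings a barrier of 36.8 kcal/mol at ωB97M-V/def2-TZVP//B3LYP-D3(BJ)/def2-SVP in the gas phase, in free energy (harmonic, 1 M), above the separated molecules. Treating the low modes another way as well gives a barrier of 38.0 kcal/mol at ωB97M-V/def2-TZVP//B3LYP-D3(BJ)/def2-SVP in the gas phase, in free energy (low modes after Grimme, 1 M), above the separated molecules.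

Now hold the structures and swap the method. Keeping the structures of the saddle point and of the minima on both sides as B3LYP-D3(BJ)/def2-SVP gave them, the barrier in electronic energy above the separated molecules in the gas phase is 18.3 kcal/mol at B3LYP-D3(BJ)/def2-SVP, 21.6 kcal/mol at B3LYP-D3(BJ)/def2-TZVP, 16.3 kcal/mol at PBE0-D3(BJ)/def2-SVP, 21.7 kcal/mol at ωB97X-D/def2-SVP and 23.5 kcal/mol at ωB97M-V/def2-TZVP.

A continuum solvent comes in last: going from the gas phase to a conductor-like polarizable continuum model of acetonitrile at B3LYP-D3(BJ)/def2-SVP, in electronic energy, raises the barrier, counted from the separated molecules, by 1.4 kcal/mol.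

The path ends with the ring in hand. The step has a reaction energy of -25.3 kcal/mol at ωB97M-V/def2-TZVP//B3LYP-D3(BJ)/def2-SVP in the gas phase, in electronic energy, between the minima at the two ends of the path. The calculation also shows a reaction energy of -29.5 kcal/mol at ωB97M-V/def2-TZVP//B3LYP-D3(BJ)/def2-SVP in the gas phase, in electronic energy, between the separate, relaxed molecules of the two sides. The blind forecast of -22.0 kcal/mol for the reaction energy in electronic energy between the separate, relaxed molecules of the two sides at ωB97M-V/def2-TZVP//B3LYP-D3(BJ)/def2-SVP in the gas phase proved 7.5 kcal/mol too high.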